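One change, two reactions. An acyl azide adds to a trisubstituted alkene, drawn for the methoxymethyl member as `COC(=O)[N:8]=[N+:7]=[N-:2].COC[CH:6]=[C:4](C)C>>COC[C@@H:6]1[N:2]=[N:7][N:8](C(=O)OC)[C:4]1(C)C` and for the methoxycarbonyloxy member as `COC(=O)[N:8]=[N+:7]=[N-:2].COC(=O)O[CH:6]=[C:4](C)C>>COC(=O)O[C@@H:6]1[N:2]=[N:7][N:8](C(=O)OC)[C:4]1(C)C`. The azide `COC(=O)[N:8]=[N+:7]=[N-:2]` is the same in both, with the methoxycarbonyl group on N8 and N2 at the free end. In both alkenes C4 carries two methyl groups, and C6 carries one hydrogen and the varied group. Two bonds form, N2-C6 and N8-C4, and a ring of five atoms closes. That puts the change directly on a reacting atom. On the methoxymethyl side a methylene stands between C6 and the ether oxygen. On the methoxycarbonyloxy side an oxygen sits on C6 itself, and that oxygen carries the carbonyl.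

From these structures the forecaster reasoned that the azide would be the electron-accepting partner, and it reasoned that the barrier should fall as the alkene became a better donor. It argued that the oxygen on C6 would conjugate with the double bond and raise the occupied pi level despite the acyl group pulling on its lone pair. It reasoned that the methoxymethyl oxygen could act only inductively behind its methylene. The forecaster judged that the pairing of C6 with N2 would trim this gain, and it expected conjugation to lower the alkene's ground state. The forecaster concluded that the methoxycarbonyloxy member should have the lower barrier, and it guessed a size for the gap.

The level is ωB97M-V/def2-TZVP//B3LYP-D3(BJ)/def2-SVP in the gas phase, the energies are given in electronic energy and a barrier is counted from the separated molecules, unless something else is named. The blind forecast that the methoxycarbonyloxy member would have the lower barrier does not hold: the barrier in electronic energy above the separated molecules at ωB97M-V/def2-TZVP//B3LYP-D3(BJ)/def2-SVP in the gas phase for the methoxycarbonyloxy member, 22.1 kcal/mol, is higher than that for the methoxymethyl member, 19.1 kcal/mol. Now the difference itself. The barrier in electronic energy above the separated molecules at ωB97M-V/def2-TZVP//B3LYP-D3(BJ)/def2-SVP in the gas phase of the methoxycarbonyloxy member lies 3.0 kcal/mol above that of the methoxymethyl member. Then the gap. The blind forecast of 2.0 kcal/mol for the gap by which the methoxycarbonyloxy member would lie below the other, both barriers taken in electronic energy above the separated molecules at ωB97M-V/def2-TZVP//B3LYP-D3(BJ)/def2-SVP in the gas phase, came out 5.0 kcal/mol too large.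

Now the two transition states, bond by bond. By bond order is meant the Wiberg bond order in the IAO basis, by charge the IAO charge, at B3LYP-D3(BJ)/def2-SVP. The group stands on C6. The bond to ask about next is N2-C6. The two members are about the same in the N2-C6 distance, the charge on N8 and the charge on N2, all at the transition state. Within each member, N2-C6 at the transition state of the methoxymethyl member, 2.16 Å, is shorter than N8-C4, 2.26 Å, and N2-C6 at the transition state of the methoxycarbonyloxy member, 2.14 Å, is shorter than N8-C4, 2.21 Å. The other new bond, N8-C4, closes at the carbon next to C6. N8-C4 at the transition state of the methoxymethyl member, 2.26 Å, is longer than that bond at the transition state of the methoxycarbonyloxy member, 2.21 Å.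

Charges on the two carbons come next. At C6, the charge on C6 at the transition state of the methoxymethyl member, -0.18 e, is more negative than that at the transition state of the methoxycarbonyloxy member, 0.02 e. At C4, the charge on C4 at the transition state of the methoxycarbonyloxy member, 0.09 e, is more negative than that at the transition state of the methoxymethyl member, 0.12 e. On position along the path, the transition state is early in both members. Where the step ends: the reaction energy in electronic energy between the separate, relaxed molecules of the two sides at ωB97M-V/def2-TZVP//B3LYP-D3(BJ)/def2-SVP in the gas phase for the methoxymethyl member, -33.4 kcal/mol, is lower than that for the methoxycarbonyloxy member, -32.0 kcal/mol. Last check on the barriers: the barrier in electronic energy above the separated molecules at B3LYP-D3(BJ)/def2-SVP in the gas phase for the methoxymethyl member, 11.2 kcal/mol, is lower than that for the methoxycarbonyloxy member, 14.4 kcal/mol.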